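`Br[C:6]#[N+:4][O-:8].CC/[CH:9]=[CH:5]/[N+](=O)[O-]>>CC[C@@H:9]1[C:6](Br)=[N:4][O:8][C@H:5]1[N+](=O)[O-]`

`Br[C:6]#[N+:4][O-:8].CC(C)(C)/[CH:9]=[CH:5]/[N+](=O)[O-]>>CC(C)(C)[C@@H:9]1[C:6](Br)=[N:4][O:8][C@H:5]1[N+](=O)[O-]`

Each of the two reactions drawn here, read from left to right, is a 1,3-dipolar cycloaddition of a nitrile oxide to an alkene.

The single change between the two structures is the group on C9: an ethyl group in the ethyl member, a tert-butyl group in the tert-butyl member. The rest of the drawing is common to both. One partner is bromonitrile oxide, a chain of bromine, C6, N4 and O8, with a triple bond between C6 and N4, a formal positive charge on N4 and a formal negative charge on O8. The other partner is a nitroalkene: C9 and C5 share the double bond, C5 bears the nitro group and one hydrogen, and C9 bears the varied group and one hydrogen. Two bonds form in each reaction, C6-C9 and O8-C5. The triple bond C6-N4 becomes a double bond, and C9-C5 drops to a single bond. No bond breaks outright in the drawing. The varied group stands directly on C9, one end of the new C6-C9 bond. Each product is a dihydroisoxazole, a ring of five atoms running C9, C6, N4, O8, C5, with bromine still on C6 and with C9 and C5 drawn as stereocentres.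

A barrier means, for both members, the height above the separated molecules; one set of geometries, from B3LYP-D3(BJ)/def2-SVP, serves both levels; at 1.0 kcal/mol or less a gap counts as too close to call; the barriers are told in electronic energy, in the gas phase.

For the ethyl member the barrier at B3LYP-D3(BJ)/def2-SVP is 5.5 kcal/mol, for the tert-butyl member it is 6.4 kcal/mol; at 0.9 kcal/mol apart the two are too close to call.

The ethyl member comes to a barrier of 7.6 kcal/mol at B3LYP-D3(BJ)/def2-TZVP, the tert-butyl member to one of 9.2 kcal/mol; the gap is 1.6 kcal/mol, and the lower barrier is the ethyl member's.

Going from B3LYP-D3(BJ)/def2-SVP to B3LYP-D3(BJ)/def2-TZVP, the barrier of the ethyl member moves by +2.1 kcal/mol, that of the tert-butyl member by +2.8 kcal/mol; the gap between the two, counted as the tert-butyl member's barrier less the ethyl member's, changes from +0.9 kcal/mol to +1.6 kcal/mol, by 0.7 kcal/mol.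

With 781 pairs of 884 reactions of this class counted, barriers move by 2.8 kcal/mol in the median, gaps by 0.3 kcal/mol, each taken without its sign; in eight of ten pairs the gap moves by 0.7 kcal/mol at most; among the 445 pairs with a called gap at B3LYP-D3(BJ)/def2-SVP the order is the same at B3LYP-D3(BJ)/def2-TZVP for 378, the other way round for none and too close to call for 67; this pair is one of those counted.

If a further pair of this class is in question, carry the gap over from B3LYP-D3(BJ)/def2-SVP to B3LYP-D3(BJ)/def2-TZVP unchanged and allow 0.7 kcal/mol, which covers eight cases of ten; against a gap's 0.3 kcal/mol, a barrier's own median move is 2.8 kcal/mol: twice as much or more; none of these numbers says how accurate either level is.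

Worked on this pair: a move of 0.7 kcal/mol, within the 0.7 kcal/mol that eight of ten keep; at B3LYP-D3(BJ)/def2-SVP the two are too close to call; at B3LYP-D3(BJ)/def2-TZVP the ethyl member has the lower barrier.

How often such an estimate holds was counted on some computed cases of the class; for further cases it may hold less often.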